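Which way round does `[O-][N+]#CC(F)(F)F` add across `O=[N+]([O-])/C=C/C1CC1`, and what does the calculation say about the two possible orientations?

Let us begin with what is drawn, since that much needs no computer. In `FC(F)(F)[C:5]#[N+:7][O-:6]` the reacting atoms form a short chain, C5, N7 and O6. C5 carries the trifluoromethyl group and has a triple bond to N7. N7 bears a formal positive charge, and O6 bears a formal negative charge. In `O=[N+]([O-])/[CH:3]=[CH:4]/C1CC1` the reacting atoms are the two carbons of the double bond. C3 carries the nitro group, C4 carries the cyclopropyl ring, and each also holds one hydrogen.

Now look at the fork. The two ends of the chain, C5 and O6, must each find a carbon of the double bond, and there are exactly two ways to pair them. On the path named nitro-bearing carbon at oxygen, C5-C4 and O6-C3 form: `FC(F)(F)[C:5]#[N+:7][O-:6].O=[N+]([O-])/[CH:3]=[CH:4]/C1CC1>>O=[N+]([O-])[C@H:3]1[O:6][N:7]=[C:5](C(F)(F)F)[C@@H:4]1C1CC1`. On the path named nitro-bearing carbon at carbon, C5-C3 and O6-C4 form: `FC(F)(F)[C:5]#[N+:7][O-:6].O=[N+]([O-])/[CH:3]=[CH:4]/C1CC1>>O=[N+]([O-])[C@@H:3]1[C:5](C(F)(F)F)=[N:7][O:6][C@H:4]1C1CC1`. Two bonds form on each path, C3-C4 drops to a single bond, C5-N7 drops to a double bond, and a ring of five atoms closes. The two products differ in where the nitro group ends up, on the ring carbon joined to O6 or on the ring carbon joined to C5.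

What could one say from the structures alone? A forecaster who saw no numbers took up exactly this question. The forecaster reasoned that the bond to O6 would trail the bond to C5. It reasoned that the carbon bonded to oxygen would carry a developing electron deficiency. The cyclopropyl ring on C4 should stabilize such a deficiency, whereas the nitro group on C3 should destabilize it. The forecaster argued that the carbon end of the chain would be better placed at the nitro-bearing carbon. It thought that O6 would be a poor match of partial charges for C3. The forecaster expected that the nitro-bearing carbon at carbon path would have the lower barrier.

For the energies, barriers are counted from the separated molecules; unless something else is named they are given in electronic energy, in the gas phase, at ωB97M-V/def2-TZVP//B3LYP-D3(BJ)/def2-SVP. The blind forecast that the nitro-bearing carbon at carbon path would have the lower barrier does not hold: the barrier in electronic energy above the separated molecules at ωB97M-V/def2-TZVP//B3LYP-D3(BJ)/def2-SVP in the gas phase on the nitro-bearing carbon at oxygen path, 13.0 kcal/mol, and that on the nitro-bearing carbon at carbon path, 12.4 kcal/mol, are about the same. Set side by side, the barrier in electronic energy above the separated molecules at ωB97M-V/def2-TZVP//B3LYP-D3(BJ)/def2-SVP in the gas phase of the nitro-bearing carbon at carbon path and that of the nitro-bearing carbon at oxygen path lie 0.6 kcal/mol apart, which counts as about the same. The nitro-bearing carbon at carbon path and the nitro-bearing carbon at oxygen path lie too close to name a winner.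

What do the two transition states look like, then? On each path the reacting atoms form a ring of five atoms. To follow the bonds and atoms we need one convention: bond orders are Wiberg bond orders in the IAO basis and charges are IAO charges, at B3LYP-D3(BJ)/def2-SVP. Take the new bonds one path at a time. Here C5-C4 has covered 34% of the way to its product bond order at the transition state of the nitro-bearing carbon at oxygen path, and O6-C3 has covered 20% of the way to its product bond order. On the rival path, C5-C3 has covered 30% of the way to its product bond order at the transition state of the nitro-bearing carbon at carbon path, and O6-C4 has covered 22% of the way to its product bond order. Taking these bonds into view, the transition state is early in both paths.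

Next we can ask where the charge sits. At the carbon end of the chain, the charge on C5 at the transition state of the nitro-bearing carbon at oxygen path, -0.03 e, and that at the transition state of the nitro-bearing carbon at carbon path, -0.04 e, are about the same. At the oxygen end, the charge on O6 at the transition state of the nitro-bearing carbon at oxygen path, -0.25 e, is more positive than that at the transition state of the nitro-bearing carbon at carbon path, -0.29 e. The two carbons of the former double bond show a charge of -0.11 e on C4 at the transition state of the nitro-bearing carbon at oxygen path and a charge of -0.09 e on C3. Across the fork, the same pair of carbons shows a charge of -0.06 e on C4 at the transition state of the nitro-bearing carbon at carbon path and a charge of -0.13 e on C3.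

Next come the two ring products, where in the calculation the reaction energy in electronic energy between the separate, relaxed molecules of the two sides at ωB97M-V/def2-TZVP//B3LYP-D3(BJ)/def2-SVP in the gas phase on the nitro-bearing carbon at oxygen path, -53.2 kcal/mol, is lower than that on the nitro-bearing carbon at carbon path, -50.8 kcal/mol. The same two transition states also have a second pair of barriers in the calculation: the barrier in electronic energy above the separated molecules at B3LYP-D3(BJ)/def2-SVP in the gas phase on the nitro-bearing carbon at oxygen path, 7.8 kcal/mol, and that on the nitro-bearing carbon at carbon path, 7.3 kcal/mol, are about the same.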